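In the drawn reaction `FC(F)(F)c1ccc([N:6]=[N+:3]=[N-:2])cc1.c1cc([C:4]#[CH:9])ccn1>>FC(F)(F)c1ccc(-[n:6]2[n:3][n:2][cH:9][c:4]2-c2ccncc2)cc1`, the 4-(trifluoromethyl)phenyl group sits on N6 of the azide and the pyridyl ring sits on C4 of the alkyne. Two bonds form: N6-C4 joins the substituted azide nitrogen to the pyridyl-bearing carbon, and N2-C9 joins the terminal nitrogen to the terminal alkyne carbon. N3 stays between N6 and N2, and C4 stays bonded to C9. The product holds a five-membered ring of three nitrogens and two carbons. In the second member, `C[Si](C)(C)[N:6]=[N+:3]=[N-:2]` takes the place of `[N-:2]=[N+:3]=[N:6]c1ccc(C(F)(F)F)cc1`, with trimethylsilyl on N6, while the alkyne `C#Cc1ccncc1` stays the same. The one change stands directly on an atom that gains a bond.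

The forecaster judged the alkyne to be a moderately electron-accepting partner. The forecaster argued that the barrier would hinge on the donating power of N2. The forecaster reasoned that conjugation with the aryl ring would drain density from N2 and make it a weaker donor. It reasoned that bending the azide would also sacrifice part of that conjugation. The forecaster thought that the trimethylsilyl azide would have a higher-lying donor orbital and would lose nothing of consequence on bending. The forecaster expected the trimethylsilyl member to have the lower barrier, and it guessed a definite size for the gap.

Energies are given in electronic energy at ωB97M-V/def2-TZVP//B3LYP-D3(BJ)/def2-SVP in the gas phase, unless something else is named, and a barrier is counted from the separated molecules. On the direction of the change, the blind forecast that the trimethylsilyl member would have the lower barrier does not hold: the barrier in electronic energy above the separated molecules at ωB97M-V/def2-TZVP//B3LYP-D3(BJ)/def2-SVP in the gas phase for the 4-(trifluoromethyl)phenyl member, 18.1 kcal/mol, is lower than that for the trimethylsilyl member, 20.2 kcal/mol. The blind forecast of 3.0 kcal/mol for the gap by which the trimethylsilyl member would lie below the other, both barriers taken in electronic energy above the separated molecules at ωB97M-V/def2-TZVP//B3LYP-D3(BJ)/def2-SVP in the gas phase, came out 5.1 kcal/mol too large. Set side by side, the barrier in electronic energy above the separated molecules at ωB97M-V/def2-TZVP//B3LYP-D3(BJ)/def2-SVP in the gas phase of the trimethylsilyl member lies 2.1 kcal/mol above that of the 4-(trifluoromethyl)phenyl member. For the same two members, the barrier in electronic energy above the separated molecules at B3LYP-D3(BJ)/def2-SVP in the gas phase for the trimethylsilyl member, 14.2 kcal/mol, is higher than that for the 4-(trifluoromethyl)phenyl member, 11.8 kcal/mol. The step ends in the triazole products, and the reaction energy in electronic energy between the separate, relaxed molecules of the two sides at ωB97M-V/def2-TZVP//B3LYP-D3(BJ)/def2-SVP in the gas phase for the trimethylsilyl member, -66.0 kcal/mol, is higher than that for the 4-(trifluoromethyl)phenyl member, -70.0 kcal/mol.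

Charges are IAO charges and bond orders are Wiberg bond orders in the IAO basis, at B3LYP-D3(BJ)/def2-SVP. Turning to the saddle points, the transition state is early in both members. The next bond to ask about is N6-C4, and then N2-C9. The two members are about the same in the share of its change in bond order that N6-C4 has made, the share of its change in bond order that N2-C9 has made, the charge on C4 and the charge on C9, all at the transition state. On N6 itself, the charge on N6 at the transition state of the trimethylsilyl member, -0.43 e, is more negative than that at the transition state of the 4-(trifluoromethyl)phenyl member, -0.19 e. At the other end of the azide chain, the charge on N2 at the transition state of the 4-(trifluoromethyl)phenyl member, -0.13 e, is more positive than that at the transition state of the trimethylsilyl member, -0.19 e. Does the charge on N2 go along with the barrier in this pair?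

In this pair the lower barrier in electronic energy above the separated molecules at ωB97M-V/def2-TZVP//B3LYP-D3(BJ)/def2-SVP in the gas phase goes with the less negative charge on N2 at the transition state.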